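Consider what the drawing fixes: `COc1ccc([C:4]#[N+:2][CH2-:3])cc1.[CH:7]#[CH:1]>>COc1ccc([C:4]2=[N:2][CH2:3][CH:1]=[CH:7]2)cc1`. C4 carries the methoxyphenyl group and is triply bonded to N2, which bears a formal positive charge. N2 is joined in turn to C3, a methylene end with a formal negative charge. The two carbons of the partner, C1 and C7, carry one hydrogen each and no substituent. As drawn, from left to right, this step is a 1,3-dipolar cycloaddition of a nitrile ylide to an alkyne. Two bonds form, C4-C7 and C3-C1. The product `COc1ccc(C2=NCC=C2)cc1` holds a five-membered ring.

From these structures the forecaster reasoned that the methoxy group would raise the occupied orbital of the ylide and make it a better donor toward acetylene. The forecaster thought that the dipole would bend easily and that acetylene would suffer a small distortion. The forecaster also reasoned that the aryl ring would lend the ylide some stability to be paid back on bending, and it expected a low barrier that stopped short of vanishing. The forecaster argued that new carbon-carbon sigma bonds would replace one alkyne pi bond and the weak pi system of the ylide. It expected a strongly negative reaction energy, trimmed somewhat by lost conjugation between the dipole and the methoxyphenyl group.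

Numbers need a convention, and here the level is ωB97M-V/def2-TZVP//B3LYP-D3(BJ)/def2-SVP in the gas phase, the energies are given in electronic energy and a barrier is counted from the separated molecules, unless something else is named. The calculation finds a barrier that comes to 7.4 kcal/mol above the separated molecules, in electronic energy at ωB97M-V/def2-TZVP//B3LYP-D3(BJ)/def2-SVP in the gas phase. The blind forecast of 8.0 kcal/mol for the barrier in electronic energy above the separated molecules at ωB97M-V/def2-TZVP//B3LYP-D3(BJ)/def2-SVP in the gas phase was 0.6 kcal/mol too high, which counts as a hit.

The figures that follow all belong to this one saddle point, and each answers a different question. With the zero-point term included, the count stands at a barrier that comes to 8.2 kcal/mol above the separated molecules, in electronic energy with zero-point energy at ωB97M-V/def2-TZVP//B3LYP-D3(BJ)/def2-SVP in the gas phase. Enthalpy yields a barrier that comes to 7.6 kcal/mol above the separated molecules, in enthalpy at ωB97M-V/def2-TZVP//B3LYP-D3(BJ)/def2-SVP in the gas phase.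

The free energy of activation is the difference in Gibbs free energy between the saddle point and the starting state, the quantity that enters a rate expression. Its first form here is a barrier that comes to 17.4 kcal/mol above the separated molecules, in free energy (harmonic, 1 atm) at ωB97M-V/def2-TZVP//B3LYP-D3(BJ)/def2-SVP in the gas phase. Treating the low modes after Grimme gives a barrier that comes to 18.1 kcal/mol above the separated molecules, in free energy (low modes after Grimme, 1 atm) at ωB97M-V/def2-TZVP//B3LYP-D3(BJ)/def2-SVP in the gas phase. A change of standard state brings a barrier that comes to 15.5 kcal/mol above the separated molecules, in free energy (harmonic, 1 M) at ωB97M-V/def2-TZVP//B3LYP-D3(BJ)/def2-SVP in the gas phase. Both changes applied give a barrier that comes to 16.2 kcal/mol above the separated molecules, in free energy (low modes after Grimme, 1 M) at ωB97M-V/def2-TZVP//B3LYP-D3(BJ)/def2-SVP in the gas phase.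

From where is the barrier counted? A second starting point brings a barrier that comes to 11.2 kcal/mol above the complex of the two partners, in electronic energy at ωB97M-V/def2-TZVP//B3LYP-D3(BJ)/def2-SVP in the gas phase. The same zero in free energy carries a barrier that comes to 14.1 kcal/mol above the complex of the two partners, in free energy (harmonic, 1 M) at ωB97M-V/def2-TZVP//B3LYP-D3(BJ)/def2-SVP in the gas phase.

Past the saddle point lies the ring. The path closes with a reaction energy that comes to -93.1 kcal/mol between the minima at the two ends of the path, in electronic energy at ωB97M-V/def2-TZVP//B3LYP-D3(BJ)/def2-SVP in the gas phase. The geometry method gives a reaction energy that comes to -89.6 kcal/mol between the minima at the two ends of the path, in electronic energy at B3LYP-D3(BJ)/def2-SVP in the gas phase. The two sides as separate molecules show a reaction energy that comes to -96.9 kcal/mol between the separate, relaxed molecules of the two sides, in electronic energy at ωB97M-V/def2-TZVP//B3LYP-D3(BJ)/def2-SVP in the gas phase. The blind forecast of -70.0 kcal/mol for the reaction energy in electronic energy between the separate, relaxed molecules of the two sides at ωB97M-V/def2-TZVP//B3LYP-D3(BJ)/def2-SVP in the gas phase was 26.9 kcal/mol too high.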